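`C=C[N:7]=[N+:2]=[N-:8].CC[C:5](C)=[CH2:1]>>C=C[N:7]1[N:2]=[N:8][CH2:1][C@:5]1(C)CC`

`C[N:7]=[N+:2]=[N-:8].CC[C:5](C)=[CH2:1]>>CC[C@:5]1(C)[N:7](C)[N:2]=[N:8][CH2:1]1`

One class holds both reactions shown: taken from left to right as drawn, either one is a 1,3-dipolar cycloaddition of an azide to an alkene.

Both the vinyl member and the methyl member start from one and the same alkene, whose terminal methylene carbon C1 is double-bonded to C5, and C5 bears a methyl group and an ethyl group. The other molecule on the left-hand side is in each case an azide, a chain of three nitrogen atoms, N7, N2 and N8, drawn with double bonds between them, a positive formal charge on N2 and a negative one on N8. On the right-hand side of each reaction stands one molecule with a ring of five atoms: N7, N2, N8, C1 and C5. Two bonds are new there: N7-C5 forms and N8-C1 forms. C5-C1 drops to a single bond, N7-N2 drops to a single bond, and the formal charges are gone. The one group that is changed is the substituent on N7: a vinyl group in the vinyl member, a methyl group in the methyl member. On the left-hand side it stands on the end nitrogen of the azide chain, and on the right-hand side on the ring nitrogen, N7 in both cases: on each side it is bonded directly to an atom whose bonds change.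

The structures of reactants and products were optimised once, in the gas phase, and both media use them; only the medium changes; the reaction energies stay electronic and at B3LYP-D3(BJ)/def2-SVP; lower means more negative or less positive, and a lower member is named only where the two differ by more than 1.0 kcal/mol; for both members the reaction energy is taken between the separate, relaxed molecules of the two sides, right-hand side less left-hand side. For the reaction energy in the gas phase the calculation returns -29.7 kcal/mol for the vinyl member and -28.3 kcal/mol for the methyl member: the vinyl member is lower in reaction energy by 1.4 kcal/mol. The reaction energies in a conductor-like polarizable continuum model of acetonitrile are -32.0 kcal/mol (the vinyl member) and -30.3 kcal/mol (the methyl member); the vinyl member's reaction energy is the lower of the two, by 1.7 kcal/mol. The difference, the methyl member's reaction energy less the vinyl member's, is what a formal exchange would cost or give: the methyl member's reaction forwards together with the vinyl member's backwards. From the gas phase to the conductor-like model of acetonitrile, -2.3 kcal/mol is the shift of the vinyl member's reaction energy and -2.0 kcal/mol that of the methyl member's; the difference between the two changes by 0.3 kcal/mol, from +1.4 kcal/mol to +1.7 kcal/mol. For this class the count runs over 837 pairs, which draw on 758 reactions: by size, reaction energies shift by 1.0 kcal/mol in the median and differences change by 0.5 kcal/mol; eight in ten differences change by no more than 1.3 kcal/mol; a lower member can be named in the gas phase in 574 pairs: in the conductor-like model of acetonitrile the same member is lower in 505, the other in 8, and the call is too close in 61; this pair was itself counted for the class. For a pair of the class that was not counted, take the difference in the conductor-like model of acetonitrile to be its value in the gas phase: within 1.3 kcal/mol of that value eight times out of ten; in 505 of the 574 ranked pairs the lower member stays the same; a difference changes by 0.5 kcal/mol in the median, a reaction energy on its own shifts by 1.0 kcal/mol: at least twice as much; agreement between the two settings is counted; the accuracy of the continuum model is a separate matter. Held against that rule, this pair's difference changes by 0.3 kcal/mol, within the rule's 1.3 kcal/mol; and the vinyl member keeps the lower reaction energy from the gas phase to the conductor-like model of acetonitrile.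

How often such an estimate holds was counted on some computed cases of the class; for further cases it may hold less often.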